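The reaction `C[N:5]=[N+:4]=[N-:1].C[C:2]#[C:8]c1cccc(F)c1>>C[n:5]1[n:4][n:1][c:2](C)[c:8]1-c1cccc(F)c1` demands two new bonds, N5-C8 and N1-C2, and as drawn no atom of either molecule has to part from a neighbour. The chain N5-N4-N1 stays joined throughout, and so do C8 and C2, which are held by a triple bond on the left and stand in a ring on the right. N5 carries a methyl group, C2 carries the other methyl group, and C8 carries the fluorinated aryl ring. The five atoms N5, N4, N1, C2 and C8 close a five-membered ring. As drawn, from left to right, this step is a 1,3-dipolar cycloaddition of an azide to an alkyne.

Between the two sides lies a saddle point. How high is it? Which kind of energy is meant by that height, and from which zero is it counted?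

A convention comes first: the level here is ωB97M-V/def2-TZVP//B3LYP-D3(BJ)/def2-SVP in the gas phase and the kind of energy electronic energy, save where another is named; a barrier is measured from the separated molecules. The calculation yields a barrier of 20.2 kcal/mol at ωB97M-V/def2-TZVP//B3LYP-D3(BJ)/def2-SVP in the gas phase, in electronic energy, above the separated molecules. From here the kinds of energy can be taken in turn. Every vibrational mode of a molecule keeps some motion even at absolute zero, and zero-point energy is the energy of that residual motion. With this term the step has a barrier of 21.0 kcal/mol at ωB97M-V/def2-TZVP//B3LYP-D3(BJ)/def2-SVP in the gas phase, in electronic energy with zero-point energy, above the separated molecules. The next entry on the ladder is a barrier of 20.5 kcal/mol at ωB97M-V/def2-TZVP//B3LYP-D3(BJ)/def2-SVP in the gas phase, in enthalpy, above the separated molecules. Beyond it stands a barrier of 34.6 kcal/mol at ωB97M-V/def2-TZVP//B3LYP-D3(BJ)/def2-SVP in the gas phase, in free energy (harmonic, 1 atm), above the separated molecules. A separate treatment of the low modes brings a barrier of 34.6 kcal/mol at ωB97M-V/def2-TZVP//B3LYP-D3(BJ)/def2-SVP in the gas phase, in free energy (low modes after Grimme, 1 atm), above the separated molecules. The standard state is the remaining choice, and the harmonic treatment then gives a barrier of 32.7 kcal/mol at ωB97M-V/def2-TZVP//B3LYP-D3(BJ)/def2-SVP in the gas phase, in free energy (harmonic, 1 M), above the separated molecules. On the same standard state, the other treatment of the low modes yields a barrier of 32.7 kcal/mol at ωB97M-V/def2-TZVP//B3LYP-D3(BJ)/def2-SVP in the gas phase, in free energy (low modes after Grimme, 1 M), above the separated molecules.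

The zero itself is open to choice as well, because the two molecules can also be counted as one complex, the minimum at the reactant end of the path. From that minimum the same saddle point stands at a barrier of 25.0 kcal/mol at ωB97M-V/def2-TZVP//B3LYP-D3(BJ)/def2-SVP in the gas phase, in electronic energy, above the complex of the two partners. The free-energy count on this zero comes to a barrier of 27.5 kcal/mol at ωB97M-V/def2-TZVP//B3LYP-D3(BJ)/def2-SVP in the gas phase, in free energy (harmonic, 1 M), above the complex of the two partners. How far apart do the two zeros lie? Counted from the complex of the two partners the barrier in electronic energy at B3LYP-D3(BJ)/def2-SVP in the gas phase is 6.9 kcal/mol higher than counted from the separated molecules. One caution: in a basis of this size each partner borrows the other's basis functions once the two are close, which lowers the complex and the transition state by a few kcal/mol against the separated molecules (basis-set superposition).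

What remains is the far side of the saddle point, the ring `Cc1nnn(C)c1-c1cccc(F)c1`. The step has a -65.0 kcal/mol reaction energy at B3LYP-D3(BJ)/def2-SVP in the gas phase, in electronic energy, between the minima at the two ends of the path. The calculation finds a -68.4 kcal/mol reaction energy at ωB97M-V/def2-TZVP//B3LYP-D3(BJ)/def2-SVP in the gas phase, in electronic energy, between the minima at the two ends of the path.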